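In `O=[C:7]1[CH:9]=[C:6](Cl)[C@H:4]1Br>>O=[C:7]=[CH:9]/[C:6](Cl)=[CH:4]/Br`, C4 bears a bromine atom and one hydrogen, its ring neighbour C6 bears a chlorine atom, C7 bears the carbonyl oxygen, and C9 bears one hydrogen. The step drawn here, read from left to right, is an electrocyclic ring opening of a cyclobutenone to a vinylketene. The reactant `O=[C:7]1[CH:9]=[C:6](Cl)[C@H:4]1Br` is a ring of four carbon atoms that holds a ketone and one carbon-carbon double bond. The product `O=[C:7]=[CH:9]/[C:6](Cl)=[CH:4]/Br` is an open chain of those four carbon atoms, ending in the ketene unit on one side and in the bromine-bearing carbon on the other. C7-C4 breaks, which opens the ring, and no bond forms between atoms that were unbonded. C7-C9 rises to a double bond, C6-C4 rises to a double bond, and C9-C6 drops to a single bond. The stereocentre drawn at C4 is gone on the product side, where C4 is an alkene carbon. One set of geometries, optimised at B3LYP-D3(BJ)/def2-SVP, serves both levels; electronic energies in the gas phase are used throughout; a reaction energy is the difference between the reactant and the product, each at its lowest located minimum. For this step the calculation gives a reaction energy of -2.6 kcal/mol at M06-2X/def2-TZVP and of -0.4 kcal/mol at ωB97M-V/def2-TZVP; the shift is +2.2 kcal/mol. In this class, with 919 steps counted, the shift has a median of +2.5 kcal/mol, eight of ten from +2.0 kcal/mol to +3.1 kcal/mol; among those counted, this step lies inside that span. For a further step of this class, the reaction energy at ωB97M-V/def2-TZVP is estimated as the one at M06-2X/def2-TZVP plus 2.5 kcal/mol; 0.6 kcal/mol is the margin, as far as that span reaches from the median; such a margin covers the move from one level to the other and says nothing of the error left at the second. On this step: -2.6 kcal/mol plus 2.5 kcal/mol gives -0.1 kcal/mol; the value computed at ωB97M-V/def2-TZVP is -0.4 kcal/mol, 0.3 kcal/mol away, inside the margin.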